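Exam question: which bonds change in `c1cncc([C:8]2=[CH:3][CH2:5][N:2]=[N:9][CH2:6]2)c1>>c1cncc([C:8]([CH:3]=[CH2:5])=[CH2:6])c1.[N:9]#[N:2]`, and how high is the barrier of this step?

C6-N9 and C5-N2 have to break, and these are the only two bonds that are lost outright. No pair of atoms that starts out unbonded ends up bonded, so every other change is a change of order along a bond already drawn. The reactant `c1cncc([C:8]2=[CH:3][CH2:5][N:2]=[N:9][CH2:6]2)c1` holds a six-membered ring made of C8, C3, C5, N2, N9 and C6. Reading round that ring, C8 carries the pyridine ring and is double-bonded to C3. C3 is joined to the methylene carbon C5, and C5 is bonded to N2. N2 is double-bonded to N9, N9 is bonded to the methylene carbon C6, and C6 closes the ring on C8.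

The two carbon-nitrogen bonds stand on either side of the nitrogen pair, so cutting both of them releases N2 and N9 as one molecule, `[N:9]#[N:2]`. N2-N9 rises to a triple bond. The four carbons left behind form an open chain, running C6, C8, C3, C5. C6 has given up its nitrogen, and C6-C8 rises to a double bond. C5 has given up its nitrogen too, and C3-C5 rises to a double bond. C8-C3 drops to a single bond. The organic product `[CH2:5]=[CH:3][C:8](=[CH2:6])c1cccnc1` is therefore a diene that carries the pyridine ring on C8, one of its two inner carbons. The pyridine ring itself keeps all its bonds and carries no labels. Read backwards, the equation adds dinitrogen across C6 and C5 of the diene and closes the six-membered ring.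

What remains is the height of the barrier for this loss of dinitrogen.

No structure was relaxed in a solvent: each number there rests on single points at the gas-phase geometries and is set against the gas phase; energies are electronic, at B3LYP-D3(BJ)/def2-SVP, the barrier counted from the minimum at the reactant end of the path; 0.5 kcal/mol or less counts as about the same.

For this step the calculation finds a barrier of 9.9 kcal/mol in the gas phase.

In the conductor-like model acetonitrile raises the barrier by 2.1 kcal/mol and toluene raises it by 1.1 kcal/mol.

In SMD acetonitrile raises the barrier by 2.9 kcal/mol and toluene raises it by 1.7 kcal/mol.

For acetonitrile SMD leaves the barrier 0.8 kcal/mol above the conductor-like model's, the larger of the two gaps between the models.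

By charge is meant the IAO charge.

The labelled atoms are C3, C5, C6 and C8 of the carbon chain and N2 and N9 of the departing dinitrogen: at them C6-N9 and C5-N2 break, C6-C8 and C3-C5 rise to double bonds, N2-N9 rises to a triple bond and C8-C3 drops to a single bond.

At the transition state the labelled atoms bear about as much charge, signs aside, as at the reactant end of the path.

In every 100 steps computed alike whose labelled atoms bear about as much charge, signs aside, at the transition state, acetonitrile in the conductor-like model lowers the barrier in 51, raises it in 16 and leaves it about the same in 33: this step belongs to the 16 with the higher barrier; in SMD acetonitrile raises this step's barrier.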